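`CCOC(=O)[C:6]1=[C:1](C)[CH2:5][N:8]=[N:3][CH2:9]1`

You have an ethyl ester group on C6 and a methyl group on C1, the two ends of the one carbon-carbon double bond in this reactant, and each of these carbons has a methylene neighbour in the ring: `CCOC(=O)[C:6]1=[C:1](C)[CH2:5][N:8]=[N:3][CH2:9]1>>CCOC(=O)[C:6]([C:1](C)=[CH2:5])=[CH2:9].[N:8]#[N:3]`. The step drawn here, read from left to right, is a retro-Diels-Alder loss of dinitrogen from a 3,6-dihydropyridazine to a diene. Walk round the six-membered ring with me. C6 is double-bonded to C1. C1 carries its methyl group and is bonded to C5, a methylene carbon with two hydrogens. C5 is bonded to N8, N8 is double-bonded to N3, and N3 is bonded to C9, the second methylene carbon, and C9 is bonded to C6. So the ring holds four carbons and two nitrogens. What sits on the nitrogens? Nothing beyond their ring bonds: neither bears a hydrogen or a substituent. Where, then, are the substituents? Both stand on the alkene carbons, each one bond from a methylene carbon attached to nitrogen. Which bonds change? Two bonds break, C5-N8 and C9-N3, the two carbon-nitrogen single bonds of the ring. N3-N8 rises to a triple bond, and this pair of nitrogens leaves as dinitrogen. C5-C1 rises to a double bond, C6-C9 rises to a double bond, and C1-C6 drops to a single bond. No hydrogen moves, and the ethyl ester and methyl groups keep all their own bonds. The ring is gone: the open-chain product carries a methylene end on C1 beside the methyl group, and another on C6 beside the ester group. Both barriers are electronic energies in the gas phase, counted from the reactant at its lowest located minimum, on geometries from B3LYP-D3(BJ)/def2-SVP. This step's barrier is 11.1 kcal/mol at B3LYP-D3(BJ)/def2-SVP and 14.2 kcal/mol at ωB97M-V/def2-TZVP: it moves by +3.1 kcal/mol. The 326 steps of its class computed alike show +3.3 kcal/mol in the median for that change, eight of ten between +2.5 kcal/mol and +4.4 kcal/mol: this step lies inside that span. A next step of this class computed alike: its barrier at B3LYP-D3(BJ)/def2-SVP plus the class's median, give or take 1.1 kcal/mol, is what to expect at ωB97M-V/def2-TZVP: it held in eight of ten or more of these steps. For this step the sum is 14.4 kcal/mol and the barrier at ωB97M-V/def2-TZVP 14.2 kcal/mol: 0.2 kcal/mol apart, within the allowance.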